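Let us put the two partners on the board and read them as drawn: `COCc1ccc[n:7]c1.C[C:2]1(C(F)(F)F)[O:8][O:4]1>>COCc1ccc[n+:7]([O-:8])c1.C[C:2](C(F)(F)F)=[O:4]`. N7 is the ring nitrogen of a pyridine and carries no substituent of its own. The methoxymethyl group stands on a ring carbon one position removed from the carbon next to N7. C2 carries a methyl group and a trifluoromethyl group, and it closes a three-membered ring with O8 and O4.

The step drawn here, read from left to right, is an oxidation of a pyridine at nitrogen to its N-oxide by a dioxirane.

Three bonds are drawn as changing: N7-O8 forms, O8-O4 breaks and O8-C2 breaks. That leaves O8 on N7 and O4 on C2. In the same step O4-C2 rises to a double bond.

What might one expect from these drawings alone? The forecaster reasoned that the trifluoromethyl group on C2 would make the weak peroxide bond easier to break. It pictured the lone pair of N7 attacking O8 along the axis of O8-O4. The forecaster reasoned that C2 would lose its grip on O8 only once O4 had become a ketone oxygen. The forecaster concluded that N7-O8 would change before O8-C2. The forecaster argued that a weak peroxide bond and a strongly exothermic reaction should give an early transition state. It reasoned that these same features should also fix the height of the barrier above the complex. The forecaster concluded that the path would run in one stage, through a single transition state with one continuous descent.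

Now we walk the path from the reactant end, and we need two conventions on the board. To fix our terms, what follows is electronic energy at B3LYP-D3(BJ)/def2-SVP in the gas phase, with each barrier counted from the complex of the two partners, wherever nothing else is named. Likewise, by bond order is meant the Wiberg bond order in the IAO basis.

Take N7-O8, O8-O4 and O8-C2: 4% into the stretch of the path in which the bonds change, the electronic energy at B3LYP-D3(BJ)/def2-SVP in the gas phase stands at 3.8 kcal/mol above the complex of the two partners; N7-O8 is 2.25 Å long (bond order 0.10), O8-O4 is 1.57 Å long (0.86), O8-C2 is 1.37 Å long (0.95).

Where does the transition state lie? The transition state lies at 42% of the stretch of the path in which the bonds change. The blind forecast that the transition state would be early holds: early or late is judged here by the bond orders: on average the three forming and breaking bonds have come 34% of their way at the transition state (early under 40%, late over 60%), which makes it early; the place on the way, in per cent of the stretch, is a second measure.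

We write up two figures for its height: a barrier of 17.9 kcal/mol at ωB97M-V/def2-TZVP//B3LYP-D3(BJ)/def2-SVP in the gas phase, in electronic energy, above the complex of the two partners, and a barrier of 8.4 kcal/mol at B3LYP-D3(BJ)/def2-SVP in the gas phase, in electronic energy, above the complex of the two partners. The blind forecast of 10.0 kcal/mol for the barrier in electronic energy above the complex of the two partners at B3LYP-D3(BJ)/def2-SVP in the gas phase lies 1.6 kcal/mol over the calculated value and counts as a hit.

Do the bonds change together or one after the other? Along the path O8-C2 lags behind O8-O4. As for N7-O8 and O8-C2, the blind forecast that N7-O8 would change before O8-C2 along the path has the numbers leaning its way: they put N7-O8 ahead, though not by enough on every measure for a firm call. Concerning the profile as a whole, the forecast that the path would run in one stage holds: the path runs in one stage.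

We walk on along the path and look again at N7-O8, O8-O4 and O8-C2: 49% into the stretch of the path in which the bonds change, the electronic energy at B3LYP-D3(BJ)/def2-SVP in the gas phase stands at 7.8 kcal/mol above the complex of the two partners; N7-O8 is 1.74 Å long (bond order 0.59), O8-O4 is 1.99 Å long (0.37), O8-C2 is 1.48 Å long (0.79).

From the point at 49% of that stretch the energy has 48.6 kcal/mol yet to fall to the minimum at the product end of the path. The calculation gives a reaction energy of -40.8 kcal/mol at B3LYP-D3(BJ)/def2-SVP in the gas phase, in electronic energy, between the minima at the two ends of the path.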